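A: Take `CC[C@@:8]1(c2cc(F)cc(F)c2)[CH2:4][C:7](=O)[O:2]1`. C8 carries an ethyl group and a phenyl ring with two fluorine atoms, and it is also bonded to the ring oxygen O2 and to the methylene carbon C4. C7 is bonded to C4 and O2 and bears the carbonyl oxygen.

B: What is the size of the ring?

A: The ring as drawn has four atoms. Two opposite pairs of ring bonds can go.

B: Which pairs?

A: One is the loss of a ketene, `CC[C@@:8]1(c2cc(F)cc(F)c2)[CH2:4][C:7](=O)[O:2]1>>CC[C:8](c1cc(F)cc(F)c1)=[O:2].O=[C:7]=[CH2:4]`. C4-C8 breaks and O2-C7 breaks. C4-C7 rises to a double bond and C8-O2 rises to a double bond. That leaves the ketone `CCC(=O)c1cc(F)cc(F)c1` and the ketene `C=C=O`.

B: And the other pair?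

A: The loss of carbon dioxide, `CC[C@@:8]1(c2cc(F)cc(F)c2)[CH2:4][C:7](=O)[O:2]1>>CC[C:8](c1cc(F)cc(F)c1)=[CH2:4].O=[C:7]=[O:2]`. C4-C7 breaks and C8-O2 breaks, while C4-C8 rises to a double bond and O2-C7 rises to a double bond. The products are the alkene `C=C(CC)c1cc(F)cc(F)c1` and carbon dioxide `O=C=O`.

B: Both paths start from the same ring, then, and what breaks on one rises to a double bond on the other?

A: Yes. C8 ends as the ketone carbon on one path and as an alkene carbon on the other. C7 ends in the ketene on one path and in carbon dioxide on the other.

B: What would one expect from the structures alone, with no calculation at hand?

A: The forecaster reasoned that a tertiary benzylic C8 would support positive charge well on the carbon dioxide path. It thought that the two fluorine atoms would blunt that support somewhat. The forecaster judged that forming carbon dioxide would repay energy already at the transition state. The forecaster argued that a ketene would be a high-energy product. It thought that the ketene path would have no comparable way of stabilising charge. The forecaster expected that loss of carbon dioxide would have the lower barrier, and it guessed a figure for the gap.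

B: Which energies do we use?

A: Here barriers are counted from the reactant at its lowest located minimum; unless something else is named they are given in electronic energy, in the gas phase, at ωB97M-V/def2-TZVP//B3LYP-D3(BJ)/def2-SVP.

B: And the order of the two paths?

A: The blind forecast that the loss of carbon dioxide path would have the lower barrier holds: the barrier in electronic energy above the reactant at its lowest located minimum at ωB97M-V/def2-TZVP//B3LYP-D3(BJ)/def2-SVP in the gas phase on the loss of a ketene path, 55.7 kcal/mol, is higher than that on the loss of carbon dioxide path, 40.2 kcal/mol.

B: The size of the gap?

A: The blind forecast of 12.0 kcal/mol for the gap by which the loss of carbon dioxide path would lie below the other, both barriers taken in electronic energy above the reactant at its lowest located minimum at ωB97M-V/def2-TZVP//B3LYP-D3(BJ)/def2-SVP in the gas phase, came out 3.5 kcal/mol too small.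

B: Put that plainly for the two paths.

A: The loss of carbon dioxide path is favoured over the loss of a ketene path, of the paths computed. In numbers, the barrier in electronic energy above the reactant at its lowest located minimum at ωB97M-V/def2-TZVP//B3LYP-D3(BJ)/def2-SVP in the gas phase of the loss of carbon dioxide path lies 15.5 kcal/mol below that of the loss of a ketene path.

B: What does the transition state of the ketene loss look like?

A: Bonds and charges come next: the bond orders are of Wiberg's kind, in the IAO basis and the charges are IAO charges, at B3LYP-D3(BJ)/def2-SVP. The calculation has 2.41 Å for C4-C8 and 1.64 Å for O2-C7 at the transition state of the loss of a ketene path. At the transition state of the loss of a ketene path, O2-C7 is less advanced than C4-C8.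

B: And on the rival path?

A: The optimised structure has 1.73 Å for C4-C7 and 2.23 Å for C8-O2 at the transition state of the loss of carbon dioxide path. At the transition state of the loss of carbon dioxide path, C8-O2 is further along than C4-C7.

B: Where do the two stand along their paths?

A: The transition state is central in both paths.

B: How do the ring atoms compare in charge?

A: Start at the ring oxygen: the charge on O2 at the transition state of the loss of carbon dioxide path, -0.54 e, is more negative than that at the transition state of the loss of a ketene path, -0.38 e. Moving to the methylene carbon, the charge on C4 at the transition state of the loss of carbon dioxide path, -0.37 e, is more positive than that at the transition state of the loss of a ketene path, -0.45 e. At the carbon bearing the aryl ring and the ethyl group, the charge on C8 at the transition state of the loss of carbon dioxide path, 0.24 e, is more negative than that at the transition state of the loss of a ketene path, 0.35 e.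

B: And at the level of the geometries?

A: There the barrier in electronic energy above the reactant at its lowest located minimum at B3LYP-D3(BJ)/def2-SVP in the gas phase on the loss of a ketene path, 49.1 kcal/mol, is higher than that on the loss of carbon dioxide path, 34.0 kcal/mol.

B: What of the two product sides?

A: For these, the reaction energy in electronic energy between the separate, relaxed molecules of the two sides at ωB97M-V/def2-TZVP//B3LYP-D3(BJ)/def2-SVP in the gas phase on the loss of carbon dioxide path, -6.5 kcal/mol, is lower than that on the loss of a ketene path, 27.8 kcal/mol.

B: What about the carbonyl carbon?

A: The charge on C7 at the transition state of the loss of carbon dioxide path, 0.57 e, is more positive than that at the transition state of the loss of a ketene path, 0.46 e.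

B: Does the charge on C7 at the transition state go along with the barrier here?

A: In this pair the lower barrier in electronic energy above the reactant at its lowest located minimum at ωB97M-V/def2-TZVP//B3LYP-D3(BJ)/def2-SVP in the gas phase goes with the more positive charge on C7 at the transition state.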